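`NC(=O)[N+:9](O)([O-:5])[C:6](N)=O`

On the nitrogen N9 of the reactant sit four groups: two carbamoyl groups, a hydroxyl group and the oxygen O5, and the carbonyl carbon C6 of one carbamoyl group is the atom bonded directly to N9. The reaction as drawn is `NC(=O)[N+:9](O)([O-:5])[C:6](N)=O>>NC(=O)[N:9](O)[O:5][C:6](N)=O`.

The steps classed with this one are steps that start from one molecule, taken from a public data set and computed anew; they share one pattern of bonds with it: a carbon-oxygen bond forms and a carbon-nitrogen bond breaks.

Of a structure only the changing bonds, and which of them have an atom in common, decide on membership; 10 non-hydrogen atoms is the largest member's size.

The reactant is one neutral molecule that carries two formal charges on neighbouring atoms: N9 bears the positive charge, and O5, joined to N9 by a single bond and to nothing else, bears the negative charge. C6 carries a doubly bonded oxygen and an amino group, and its third bond runs to N9. O5 and C6 are both attached to N9 and have no bond to each other; C6 is the atom that the two reacting bonds share. Two bonds change as drawn: C6-O5 forms and N9-C6 breaks, in the same step. At the saddle point, the reacting atoms N9, O5 and C6 form a ring of three atoms. What is new in the product is the C6-O5 bond: the carbamoyl group that N9 bore in the reactant now stands on O5, which bears both C6 and N9, and the product has no formal charges, with N9 a neutral nitrogen bearing three groups.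

In this class one molecule passes through the saddle point; level, geometries and harmonic frequencies: B3LYP-D3(BJ)/def2-SVP; an ideal gas, 298.15 K, 1 atm; barriers count from the minimum at the reactant end of the path.

Zero-point energy, thermal enthalpy and entropy all change on the way up; the first two changes, and minus the temperature times the third, make the electronic barrier a free energy of activation.

The electronic barrier of this step, 16.3 kcal/mol, becomes 16.8 kcal/mol in free energy: the correction amounts to +0.5 kcal/mol.

The entropy term alone comes to +1.5 kcal/mol: a single molecule keeps its translation and nearly all its rotation on the way to the saddle point.

137 steps counted for the class: a median correction of -2.3 kcal/mol, four in five between -3.4 kcal/mol and -0.6 kcal/mol; this step's correction lies over that range.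

A margin of 1.7 kcal/mol around the electronic barrier less 2.3 kcal/mol took in at least four in five of these steps: keep it for a further step.

Here: 16.3 kcal/mol less 2.3 kcal/mol leaves 14.0 kcal/mol, against 16.8 kcal/mol computed: 2.8 kcal/mol apart, outside the margin.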